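`CN(C)[C:2](=[S:1])[O:7][CH2:4]/[CH:3]=[CH:8]/CC#N`

Two bonds are at stake: S1-C8 has to form and O7-C4 has to break, in `CN(C)[C:2](=[S:1])[O:7][CH2:4]/[CH:3]=[CH:8]/CC#N>>CN(C)[C:2]([S:1][C@H:8](CC#N)[CH:3]=[CH2:4])=[O:7]`. The step drawn here, read from left to right, is a [3,3] rearrangement of an O-allylic thiono compound to the S-allylic thiolo compound, drawn as one step.

Now read the labels atom by atom. On the left of the arrow, C2 carries S1, O7 and the dimethylamino nitrogen. O7 is joined to the methylene carbon C4, C4 is joined to C3, and C3 is double-bonded to C8, which bears a methylene group with the cyano group on it. On the right of the arrow, S1 is bonded to C8 and still to C2, C3 and C4 share the double bond, and O7 is a carbonyl oxygen on C2. So S1-C2 drops to a single bond, C2-O7 gains double-bond character, C3-C8 drops to a single bond, and C4-C3 rises to a double bond. Walking from S1 through C2, O7, C4 and C3 to C8 passes six atoms, and the dimethylamino nitrogen and the cyano group lie outside that chain.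

Any claim about this step needs its terms pinned down. Unless something else is named, an energy here is an electronic energy at B3LYP-D3(BJ)/def2-SVP in the gas phase and a barrier is counted from the minimum at the reactant end of the path. By bond order is meant the Wiberg bond order in the IAO basis, by charge the IAO charge. Along the path the bonds change in one stage. In the calculation, S1, C2, O7, C4, C3 and C8 form a ring of six atoms at the transition state, a chair.

Look hard at S1-C8 and O7-C4. What do they measure near the start of the stretch? Once 4% of the stretch of the path in which the bonds change lies behind, the electronic energy at B3LYP-D3(BJ)/def2-SVP in the gas phase has come to 17.5 kcal/mol above the minimum at the reactant end of the path; S1-C8 measures 2.75 Å (bond order 0.06), O7-C4 measures 1.49 Å (0.85).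

Where, then, does the transition state lie? The transition state is reached at 35% of the stretch of the path in which the bonds change.

How high does it stand? The climb comes out as a barrier of 26.7 kcal/mol at B3LYP-D3(BJ)/def2-SVP in the gas phase, in electronic energy, above the minimum at the reactant end of the path. Right beside it stands a barrier of 32.6 kcal/mol at ωB97M-V/def2-TZVP//B3LYP-D3(BJ)/def2-SVP in the gas phase, in electronic energy, above the minimum at the reactant end of the path.

How far have S1-C8 and O7-C4 come at that saddle point? Early or late is judged here by the bond orders: on average the two forming and breaking bonds have come 42% of their way at the transition state (early under 40%, late over 60%), which makes it central; the place on the way, in per cent of the stretch, is a second measure.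

Back to the same two bonds, S1-C8 and O7-C4. What do they measure in the closing part of the stretch? Once 97% of the stretch of the path in which the bonds change lies behind, the electronic energy at B3LYP-D3(BJ)/def2-SVP in the gas phase has come to 7.7 kcal/mol above the minimum at the reactant end of the path; S1-C8 measures 2.02 Å (bond order 0.86), O7-C4 measures 2.52 Å (0.03). At 97% of that stretch the path is not yet at its end: the energy there lies 17.8 kcal/mol above the minimum at the product end of the path. The step as a whole comes out with a reaction energy of -10.1 kcal/mol at B3LYP-D3(BJ)/def2-SVP in the gas phase, in electronic energy, between the minima at the two ends of the path.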